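`C/[CH:5]=[CH:6]/[CH:1]=[CH:3]/Cl.CC(=O)OC[CH:4]=[O:7]`

The ring where the bonds change holds six reacting atoms at the saddle point: C3, C1, C6, C5, O7 and C4. The step as drawn is `C/[CH:5]=[CH:6]/[CH:1]=[CH:3]/Cl.CC(=O)OC[CH:4]=[O:7]>>CC(=O)OC[C@H:4]1[C@H:3](Cl)[CH:1]=[CH:6][C@H:5](C)[O:7]1`. As drawn, from left to right, this step is a hetero-Diels-Alder reaction of a diene with a heterodienophile.

Reading the drawing: the open chain carries chlorine on C3 and a methyl group on C5, and the aldehyde carbon C4 carries the acetoxymethyl group, with O7 as its oxygen. Two bonds form, C3-C4 and C5-O7. C4-O7 drops to a single bond, C3-C1 and C6-C5 each drop to a single bond, and C1-C6 rises to a double bond. The product is a six-membered ring with one oxygen in it. The saddle point is the exo one, with acetoxymethyl as the reference group.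

The saddle point and the minima on both sides were optimised at B3LYP-D3(BJ)/def2-SVP, and each other level here is a single point on those structures. For the energies, here the level is B3LYP-D3(BJ)/def2-SVP in the gas phase, energies are told in electronic energy and a barrier is measured from the separated molecules, save where something else is named. What does each other level do to the barrier on those structures? Which way does each shift go, and by how much?

Order for these notes: the two levels that share a basis set, then the one with the basis set of the optimisation. Starting with the first of that pair, in electronic energy in the gas phase, the change from B3LYP-D3(BJ)/def2-SVP to B3LYP/6-31G(d)//B3LYP-D3(BJ)/def2-SVP raises the barrier, counted from the separated molecules, by 10.8 kcal/mol (this shift includes the effect of dropping the dispersion correction). Staying with that basis set, in electronic energy in the gas phase, the change from B3LYP-D3(BJ)/def2-SVP to M06-2X/6-31G(d)//B3LYP-D3(BJ)/def2-SVP raises the barrier, counted from the separated molecules, by 3.1 kcal/mol. Back on the basis set of the optimisation, in electronic energy in the gas phase, the change from B3LYP-D3(BJ)/def2-SVP to PBE0-D3(BJ)/def2-SVP//B3LYP-D3(BJ)/def2-SVP lowers the barrier, counted from the separated molecules, by 1.4 kcal/mol.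

Now the barriers themselves, in the same order. The geometry's own level has a 13.9 kcal/mol barrier in electronic energy above the separated molecules at B3LYP-D3(BJ)/def2-SVP in the gas phase. The first of the pair comes out with a 24.7 kcal/mol barrier in electronic energy above the separated molecules at B3LYP/6-31G(d)//B3LYP-D3(BJ)/def2-SVP in the gas phase. Its partner shows a 17.0 kcal/mol barrier in electronic energy above the separated molecules at M06-2X/6-31G(d)//B3LYP-D3(BJ)/def2-SVP in the gas phase. The last single point brings a 12.5 kcal/mol barrier in electronic energy above the separated molecules at PBE0-D3(BJ)/def2-SVP//B3LYP-D3(BJ)/def2-SVP in the gas phase.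

Now the other end of the path, the product against the two starting molecules. The geometry's own level has a reaction energy that comes to -28.5 kcal/mol in electronic energy between the separate, relaxed molecules of the two sides at B3LYP-D3(BJ)/def2-SVP in the gas phase. The first of the pair shows a reaction energy that comes to -18.5 kcal/mol in electronic energy between the separate, relaxed molecules of the two sides at B3LYP/6-31G(d)//B3LYP-D3(BJ)/def2-SVP in the gas phase. For its partner the calculation has a reaction energy that comes to -34.3 kcal/mol in electronic energy between the separate, relaxed molecules of the two sides at M06-2X/6-31G(d)//B3LYP-D3(BJ)/def2-SVP in the gas phase. The last single point brings a reaction energy that comes to -35.4 kcal/mol in electronic energy between the separate, relaxed molecules of the two sides at PBE0-D3(BJ)/def2-SVP//B3LYP-D3(BJ)/def2-SVP in the gas phase.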